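Take the reaction as drawn, and look at which groups sit on the reacting atoms: `CC[C:7](CC)([CH2:1]C(F)(F)F)[S@:9](C)=[O:5]>>CC[C:7](CC)=[CH:1]C(F)(F)F.C[S:9][OH:5]`. As drawn, from left to right, this step is a sulfoxide syn elimination. What do you see on C7? Two ethyl groups, the sulfur S9 and the carbon C1. And on C1? A trifluoromethyl group and two hydrogens, of which the one that moves is called H1. S9 bears a methyl group and O5, drawn with a double bond. What comes out on the right? One product is an alkene: C7 bears two ethyl groups, and C1 bears the trifluoromethyl group and one hydrogen. The other is a small molecule, with a methyl group on S9, S9 joined to O5, and O5 carrying the former H1. Which bonds change? You can read them off the labels. H1 passes from C1 to O5: H1-C1 breaks and H1-O5 forms. C7-S9 breaks as well. C1-C7 rises to a double bond, and S9-O5 drops to a single bond.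

Each barrier stands above the reactant at its lowest located minimum; every barrier here is an electronic energy at B3LYP-D3(BJ)/def2-SVP; the geometries are those optimised in the gas phase, and a solvent model enters by single-point energies on them. This step's barrier stands at 21.7 kcal/mol in a conductor-like polarizable continuum model of acetonitrile and at 21.2 kcal/mol in the SMD (solvation model based on density) continuum model of acetonitrile; the shift with the change of model is -0.5 kcal/mol. In the class as counted, 117 steps, the same change of model shifts the barrier by -0.7 kcal/mol in the median, and by -1.0 kcal/mol to -0.4 kcal/mol in eight of ten; this step, itself not counted, lies within that span. For a further step that belongs to this class, take 0.7 kcal/mol off its barrier in the conductor-like model of acetonitrile to estimate the one in the SMD model of acetonitrile, in most cases within 0.3 kcal/mol, the farthest that the span runs from its median; the margin is on the shift alone, not on how true either model is. Taking this step as the case, 21.7 kcal/mol less 0.7 kcal/mol is 21.0 kcal/mol, while the SMD model of acetonitrile gives 21.2 kcal/mol; the gap, 0.2 kcal/mol, lies inside the margin; had nothing been taken off, 0.5 kcal/mol would lie between the two.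

How often such an estimate holds was counted on some computed cases of the class; for further cases it may hold less often.

On the same geometries the more reliable ωB97M-V/def2-TZVP puts this step's gas-phase barrier 10.7 kcal/mol higher than B3LYP-D3(BJ)/def2-SVP does.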